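Which bonds have to be made and broken in this step: `CCC[N+:4](=[CH2:3])[C-:7](C(C)=O)[C:2](C)=[O:1]>>CCC[N:4]1[CH2:3][O:1][C:2](C)=[C:7]1C(C)=O`?

The step drawn here, read from left to right, is a ring closure of an acyl azomethine ylide to a 4-oxazoline. One bond forms, C3-O1, and no bond breaks. N4-C3 drops to a single bond. C2-O1 drops to a single bond as well, and C7-C2 rises to a double bond. The reactant is an ylide with its formal charges on neighbouring atoms: N4 carries the plus charge and C7 the minus charge. N4 holds a propyl group and is doubly bonded to C3, a methylene end. C7 is bonded to N4 and to two acetyl groups. One of those acetyl groups supplies C2, with its methyl group, and O1, the carbonyl oxygen that bonds to C3. The other acetyl group is the non-reacting one. The product carries no formal charge and has a five-membered ring of N4, C3, O1, C2 and C7, with C3 a methylene group between N4 and O1. In that ring N4 has three single bonds, to the propyl group, C3 and C7.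

Every barrier is taken from the reactant at its lowest located minimum; the geometries are those optimised in the gas phase, and a solvent model enters by single-point energies on them; the level is B3LYP-D3(BJ)/def2-SVP throughout, and the kind of energy is electronic. The barrier of this step is 1.8 kcal/mol in the gas phase, 4.3 kcal/mol in a conductor-like polarizable continuum model of acetonitrile: a change of +2.5 kcal/mol. With 43 steps of this class counted, the same change of medium shifts the barrier by +1.2 kcal/mol in the median, and by +0.4 kcal/mol to +2.0 kcal/mol in eight of ten; this step belongs to those counted and lies above that span. If a further step of this class is in question, the barrier in the gas phase plus 1.2 kcal/mol serves as the estimate of the one in the conductor-like model of acetonitrile; that estimate has a margin of 0.8 kcal/mol, the farthest that the span runs from its median; the margin takes up the spread of the shift: how near a continuum model comes to a real solvent is another matter; at 0.8 kcal/mol the margin is over half of the median's 1.2 kcal/mol: the rule says which way the barrier shifts rather than how far. Worked through for this step, 1.8 kcal/mol plus 1.2 kcal/mol equals 3.0 kcal/mol, and the calculation in the conductor-like model of acetonitrile has 4.3 kcal/mol, and that leaves 1.3 kcal/mol, outside the margin; had nothing been added, 2.5 kcal/mol would lie between the two.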